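What did the forecaster have in hand, and what was withheld? It had the two drawn structures, the list of bonds that change, and the method to be used; it had no energy, no length and no charge from the calculation. The reactant is `C[C:6](O)([OH:3])[C@H:4](C)[C:9]#N` and the product is `C[C@@:6](O)([C:9]#N)[C@@H:4](C)[OH:3]`. Read as drawn, C6 carries a methyl group and two hydroxyl groups, one of them through O3, and its neighbour C4 carries a methyl group and the cyano group through C9. In the product the cyano group stands on C6 and O3 stands on C4. Two bonds break, C4-C9 and C6-O3, and two bonds form, C6-C9 and C4-O3, and the reacting atoms make a ring of four atoms at the transition state.

The forecaster pictured both groups passing through bridging positions in a single event. It reasoned that reorganising two sigma bonds at once in a neutral closed-shell molecule should be very costly. The forecaster thought that the cyano carbon could tolerate a bridging contact and that the oxygen could bridge through a lone pair. To the forecaster this help, like that of the remaining hydroxyl and the methyl groups, would not remove the cost of breaking two strong bonds at once, so it expected a barrier beyond thermal reach. For the geometry, the forecaster expected a long forming bond to oxygen and a somewhat longer forming bond to the cyano carbon, since carbon should have the larger radius. The forecaster judged reactant and product to be stable neutral molecules of like kind, so the saddle point should lie centrally.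

What has to be known before anything else? Where the four atoms stand at the saddle point, starting with the cyano carbon and its new partner. The optimised structure has C6-C9 at 2.60 Å at the transition state. On that distance, the forecast of 2.15 Å for C6-C9 came out 0.45 Å too short. The bond it is leaving stands as C4-C9 at 2.42 Å, against C4-C9 at 1.47 Å at the reactant end of the path.

And the oxygen? Here the saddle point shows C4-O3 at 1.71 Å at the transition state. The forecast of 2.05 Å for C4-O3 came out 0.34 Å too long. Its old bond appears as C6-O3 at 1.81 Å.

Lengths alone do not say how much bonding remains, and a convention is needed for that: by bond order is meant the Wiberg bond order in the IAO basis, by charge the IAO charge, at B3LYP-D3(BJ)/def2-SVP. For the cyano group, C4-C9 has made 82% of its change in bond order at the transition state, while C6-C9 has made 4% of its change in bond order. For the hydroxyl group, C6-O3 has made 56% of its change in bond order, and C4-O3 has made 57% of its change in bond order. Where does the charge on the travelling carbon go? The calculation finds C9 with a charge of 0.13 e at the reactant end of the path and C9 with a charge of -0.36 e at the transition state. Which motion carries the molecule over the top? The saddle point has a single imaginary frequency of 603i cm-1, and of the stretching of the four forming and breaking bonds in the imaginary mode, C4-C9 makes up 40%.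

How far along is the whole event at that point? Counted over the set, on average the four forming and breaking bonds stand at 50% of their change in bond order at the transition state. As to the place of the saddle point, the blind forecast that the transition state would be central holds: the transition state is central.

What remains is the height, and an energy needs its frame: barriers are counted from the minimum at the reactant end of the path; unless something else is named they are given in electronic energy, in the gas phase, at ωB97M-V/def2-TZVP//B3LYP-D3(BJ)/def2-SVP. The swap of the two groups has a barrier in electronic energy above the minimum at the reactant end of the path at ωB97M-V/def2-TZVP//B3LYP-D3(BJ)/def2-SVP in the gas phase that comes to 90.3 kcal/mol. Regarding this height, the blind forecast of 62.0 kcal/mol for the barrier in electronic energy above the minimum at the reactant end of the path at ωB97M-V/def2-TZVP//B3LYP-D3(BJ)/def2-SVP in the gas phase came out 28.3 kcal/mol too low.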